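`O=[CH:8]C(O)(O)O.C[CH:11]=[CH2:12]>>C[CH2:11][CH2:12][C:8](=O)C(O)(O)O` is the first reaction of this discussion, and `C[CH:3]=[O:10].O[C:1]#[CH:2]>>C[C@@H:3]1[O:10][C:1](O)=[CH:2]1` is the second. Do the barriers of the addition of an aldehyde's carbon-hydrogen bond across propene and of the ring closure of acetaldehyde with hydroxyacetylene lie close to each other at both ends of the series, in electronic energy and in free energy?

The first reaction starts from the aldehyde `O=[CH:8]C(O)(O)O` and the alkene `[CH2:12]=[CH:11]C`. In the aldehyde, the carbonyl carbon C8 carries the hydrogen H8 and, on its other side, a carbon with three hydroxyl groups. In the alkene, C11 carries the methyl group, and C12 is the methylene end of the double bond. The drawing settles which bonds change. C11-H8 forms, C12-C8 forms and C8-H8 breaks. C12-C11, drawn double in the alkene, drops to a single bond. H8 thus moves from C8 to C11, and C8 takes up C12 in the place that H8 has left. The carbonyl oxygen stays on C8 throughout, and the three hydroxyl groups keep their places on their carbon. The product `C[CH2:11][CH2:12][C:8](=O)C(O)(O)O` is a ketone. On one side of its carbonyl group runs an open chain of three carbons, the methyl carbon, C11 and C12; on the other stands the trihydroxymethyl group. An aldehyde has become a ketone, and the carbon-carbon double bond of the alkene is gone from the drawing. The reacting atoms C8, H8, C11 and C12 form a ring of four atoms at the transition state.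

Turn now to the second reaction. Its aldehyde is acetaldehyde, `C[CH:3]=[O:10]`, in which the carbonyl carbon C3 carries a methyl group and a hydrogen and is joined to the oxygen O10. The alkyne `[CH:2]#[C:1]O` carries a hydroxyl group on C1 and a hydrogen on C2. C3-C2 forms and O10-C1 forms. C3-O10 drops to a single bond. C1-C2 is drawn triple in the alkyne and double in the product. Every atom in this drawing stays joined to each atom it was joined to at the start, and each hydrogen stays where it was. The product `C[C@H:3]1[CH:2]=[C:1](O)[O:10]1` is a ring of four atoms, running C3, O10, C1, C2 and back to C3. In that ring C1 bears the hydroxyl group and the double bond to C2, while C3 bears the methyl group and a hydrogen, and the drawing gives C3 one configuration. The reacting atoms C1, C2, C3 and O10 form a ring of four atoms at the transition state as well.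

Read side by side, the drawings have several things in common. Each reaction brings an aldehyde to a carbon-carbon multiple bond, each forms two bonds, and each has a four-atom ring among its reacting atoms at the transition state. They part in many other respects. One product is an open-chain ketone and the other is a ring with an oxygen in it. The carbonyl group survives in the one and is given up in the other. The multiple bond is a double bond in the one and a triple bond in the other. The hydroxyl groups stand on a carbon outside the reacting atoms in the one, and a hydroxyl group stands on a reacting carbon in the other. The drawings name the bonds that change; they give no sequence among those bonds, and none is claimed in this discussion. The bonds to hydrogen mark one line between the two drawings: in the first reaction a hydrogen is among the atoms whose bonds form or break, in the second reaction none is; both start from two molecules and end as one; the two are paired because their electronic barriers lie within 5.0 kcal/mol, their heavy atoms within three, they share no molecule and are not of one class.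

The level is ωB97M-V/def2-TZVP on geometries from B3LYP-D3(BJ)/def2-SVP in the gas phase throughout; each barrier is counted from the separated molecules. A frequency calculation at B3LYP-D3(BJ)/def2-SVP gives the zero-point and thermal terms; the temperature is 298.15 K. From electronic energy to free energy, the first reaction's barrier in kcal/mol reads 39.3 (electronic energy), 40.2 (zero-point energy added), 39.1 (enthalpy), 53.2 (free energy, harmonic, 1 atm), 51.5 (free energy, low modes after Grimme, 1 M). From electronic energy to free energy, the second reaction's barrier in kcal/mol reads 40.3 (electronic energy), 41.2 (zero-point energy added), 40.3 (enthalpy), 52.3 (free energy, harmonic, 1 atm), 50.5 (free energy, low modes after Grimme, 1 M). From 1 atm to 1 M both free-energy barriers fall by 1.9 kcal/mol at 298.15 K (RT ln 24.46): in each reaction two molecules become one saddle point. The low modes' treatment after Grimme moves the first reaction's barrier by about +0.3 and the second's by about +0.2 kcal/mol in the last step, apart from the standard state.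

The two barriers lie within 1.0 kcal/mol of each other at both ends of the series, in electronic energy and in free energy (low modes after Grimme, 1 M). Zero-point energy gives 0.0, the step to enthalpy -0.2, the step to free energy +2.1 and the last step +0.1 kcal/mol to the first reaction's barrier less the second's: in sum +2.0 kcal/mol, from -1.0 kcal/mol in electronic energy to +1.0 kcal/mol in free energy (low modes after Grimme, 1 M); a plus raises the first reaction's barrier against the second's. Of the four steps the step to free energy moves the gap most; in 42 of every 100 pairs of this kind (a hydrogen at the changing bonds in one reaction alone; both from two molecules to one) chosen as this one is, computed alike, in which one step leads at all, the same step leads. From enthalpy to free energy (harmonic, 1 atm) the first reaction's barrier shifts by +14.1 and the second reaction's by +12.0 kcal/mol; 2.1 kcal/mol lies between the two steps, and the higher one is the first reaction's. The first reaction's step from enthalpy to free energy (harmonic, 1 atm), +14.1 kcal/mol, by its parts: +10.7 from translation, +5.8 from rotation, -2.4 kcal/mol from vibrations. Of the second reaction's step of +12.0 kcal/mol from enthalpy to free energy (harmonic, 1 atm), translation gives +10.5, rotation +4.3, the vibrations -2.8 kcal/mol. Of the two parts of this step, only in the motion of whole molecules (translation and rotation) do the two reactions differ by more than 0.5 kcal/mol: by 1.7 kcal/mol; not in the vibrations; the larger of the two differences comes from the motion of whole molecules in 82 of 100 pairs of this kind in which this step leads. In 67 of 100 pairs of this kind the zero-point step is the lower where a hydrogen is among the atoms whose bonds form or break; in this pair the two zero-point steps are about the same; here every pair of the kind is counted, whichever step leads, and only the two zero-point steps are compared.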